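The forecaster saw the drawn structures, the bonds that change, the level and the medium, and nothing of what the calculation gave. No length and no energy was in view. The step as drawn is `[NH+:3]1(CCCC1)[C@:1](OCC(F)(F)F)(CC1(CC(Nc2ccccc2Cl)=O)CCCC1)[O-:9].c1[c:11](=[O:7])[nH:4]ccc1>>FC(CO[C@@:1]([N:3]1CCCC1)(CC1(CCCC1)CC(Nc1ccccc1Cl)=O)[OH:9])(F)F.[n:4]1cccc[c:11]1[OH:7]`.

What happens here is a proton relay through 2-pyridone that turns a zwitterionic tetrahedral adduct into the neutral one.

On the left, C1 carries O9 with a negative formal charge, and N3 carries H3 with a positive one. The pyridone holds H4 on N4 and has O7 doubly bonded to C11. Between the two sides O9-H4 and H3-O7 form, and N3-H3 and N4-H4 break.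

The forecaster reasoned that separated charges on neighbouring atoms would make the reactant very unstable in the gas phase. It expected their neutralising to release a great deal of energy. The forecaster thought both protons would be tightly held between their two partners in the reactant. It reasoned that a strongly downhill step with short distances between those partners should keep the barrier down. The loss of zero-point energy in the stretching of the moving protons should bring it down further. The forecaster expected H3 to sit near the centre between N3 and O7. It argued that a downhill transfer should come early, and that H3 should stay slightly closer to N3.

Now the calculation.

The source of both geometries and energies is a neural network potential named OrbMol v2.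

Numbers mean gas-phase free energy (Grimme's treatment of low modes, at 298 K and 1 atm), counted from the reactant-side minimum; in that minimum the molecules form a single complex.

The energy balance of the step comes out as a -0.5 kcal/mol reaction energy between the two end minima, with the products together as one complex. For the climb, the calculation finds a barrier that comes to 1.7 kcal/mol. The blind forecast of 2.5 kcal/mol for the barrier proved 0.8 kcal/mol too high. The start is one located arrangement of the partners, in one conformer, which need not be the lowest.

Next, the bonds themselves. The bond orders are Wiberg's, taken from GFN2-xTB.

H4 changes partner between the two sides, from N4 to O9. Its bond to N4 shows N4-H4 of length 1.05 Å in the path's first minimum and an N4-H4 distance of 1.36 Å at the saddle. Its bond to O9 shows O9-H4 at 0.99 Å in the path's last minimum and an O9-H4 distance of 1.15 Å at the transition state. The same two bonds carry a bond order of 0.35 for N4-H4 and a bond order of 0.51 for O9-H4.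

The carbon-oxygen bonds beside the two protons come out with a bond order of 1.12 for C1-O9 and a bond order of 1.38 for O7-C11.

Now H3, the proton the forecaster put numbers on. Its two bonds carry a bond order of 0.68 for N3-H3 and a bond order of 0.22 for H3-O7. Take N3-H3, with N3-H3 of length 1.04 Å at the reactant end and an N3-H3 distance of 1.10 Å at the transition state. The forecast of 1.20 Å for N3-H3 ended up 0.10 Å too long. Set beside the other proton, N4-H4 at the saddle point, 1.36 Å, is longer than N3-H3, 1.10 Å.

The bond that forms on O7 remains, with an H3-O7 separation of 1.01 Å at the product end and an H3-O7 distance of 1.45 Å at the saddle. The guess of 1.30 Å for H3-O7 turned out 0.15 Å too short. The potential was fitted to ωB97M-V/def2-TZVPD. One shift fitted to DFT on like steps lowered the energy of the saddle point by three tenths of a kcal/mol.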